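How high is the barrier when `CC(C)(C)[CH:1]=[N+:8]=[N-:6].c1cc([C:2]#[CH:5])co1>>CC(C)(C)[C@H:1]1[N:8]=[N:6][C:2](c2ccoc2)=[CH:5]1` runs, and what does its transition state look like?

Seeing only these structures, the forecaster reasoned that the diazo carbon C1 should be the nucleophilic end and should attack the unsubstituted alkyne terminus C5. The step drawn here, read from left to right, is a 1,3-dipolar cycloaddition of a diazo compound to an alkyne. Partner A is `CC(C)(C)[CH:1]=[N+:8]=[N-:6]`, which bears C1, N6 and N8, and partner B is `[CH:5]#[C:2]c1ccoc1`, which bears C2 and C5.

Let us read the drawing together before going on. C1 carries a tert-butyl group and one hydrogen. C2 carries the furan ring, and C5 carries one hydrogen. Two bonds must form, C1-C5 and N6-C2. The drawn product has a double bond between N8 and N6 and another between C2 and C5, while C1-N8 drops from a double to a single bond. That product holds a five-membered ring.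

Now back to the forecaster's reasoning, one step at a time. The forecaster thought the furan ring would be a mild electron donor into the alkyne. It reasoned that this should help positive character develop at C2. The forecaster thought the tert-butyl group on C1 would make C1-C5 form somewhat reluctantly. It concluded that the carbon end of the diazo compound should still lead. The forecaster expected C1-C5 to be the shorter of the two forming bonds at the saddle point, with N6-C2 lagging at the longer distance.

The barrier came next in that reasoning. The forecaster judged that this pair would not be strongly matched electronically. The forecaster argued that an alkyne should be a somewhat less reactive partner than an alkene. The tert-butyl group should add to the barrier as well. The forecaster pictured long forming bonds at the saddle point. It expected an early transition state, with the ring closure coming mainly beyond the saddle point.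

Now let us turn to the calculation, and begin with the two partners taken apart. Partner A has the HOMO of partner A at -5.7 eV at B3LYP-D3(BJ)/def2-SVP and the LUMO of partner A at -1.2 eV at B3LYP-D3(BJ)/def2-SVP. Partner B, for its part, has the HOMO of partner B at -6.4 eV at B3LYP-D3(BJ)/def2-SVP and the LUMO of partner B at -0.5 eV at B3LYP-D3(BJ)/def2-SVP. Two pairings cross from one partner to the other. The gap from the HOMO of partner A to the LUMO of partner B at B3LYP-D3(BJ)/def2-SVP, 5.1 eV, and the gap from the HOMO of partner B to the LUMO of partner A at B3LYP-D3(BJ)/def2-SVP, 5.2 eV, are about the same.

Next, walk up to the saddle point and take the two forming bonds one at a time. The optimised structure there has C1-C5 at 2.24 Å at the transition state. The forecast of 2.25 Å for C1-C5 came out 0.01 Å too long, which counts as a hit. On the nitrogen side, the structure has N6-C2 at 2.41 Å. The forecast of 2.55 Å for N6-C2 came out 0.14 Å too long, which counts as a hit. To give those distances a yardstick, look at the finished ring, with C1-C5 at 1.49 Å at the product end of the path and N6-C2 at 1.44 Å.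

How far has each bond come? The bond orders are of Wiberg's kind, in the IAO basis and the charges are IAO charges, at B3LYP-D3(BJ)/def2-SVP. The two forming bonds show C1-C5 with a bond order of 0.30 at the transition state and N6-C2 with a bond order of 0.22. Among the bonds already present in the partners, the structure has C1-N8 with a bond order of 1.32, C5-C2 with a bond order of 2.51 and N8-N6 with a bond order of 2.29. On a common scale, C1-C5 has made 29% of its change in bond order, and N6-C2 has made 20% of its change in bond order. On average the two forming bonds stand at 25% of their change in bond order. The blind forecast that the transition state would be early holds: the transition state is early. Now take the path as a whole: along the path the bonds change in one stage.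

That leaves the energies, and one convention comes with them: unless the sentence names something else, read every energy as electronic energy at ωB97M-V/def2-TZVP on geometries from B3LYP-D3(BJ)/def2-SVP in the gas phase and every barrier as measured from the complex of the two partners. The step as a whole comes with a -54.8 kcal/mol reaction energy in electronic energy between the minima at the two ends of the path at ωB97M-V/def2-TZVP//B3LYP-D3(BJ)/def2-SVP in the gas phase. The climb to the saddle point, which is what you asked about, comes to an 18.5 kcal/mol barrier in electronic energy above the complex of the two partners at ωB97M-V/def2-TZVP//B3LYP-D3(BJ)/def2-SVP in the gas phase. The blind forecast of 18.0 kcal/mol for the barrier in electronic energy above the complex of the two partners at ωB97M-V/def2-TZVP//B3LYP-D3(BJ)/def2-SVP in the gas phase came out 0.5 kcal/mol too low, which counts as a hit.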